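How high is the barrier for this step, and how far does the number differ from one level of theory to another?

Good question; let us start with the drawing: `Cc1ccc([C:7](=O)[O:2]/[CH:6]=[CH:8]\[CH:1]=[N:9]\C)cc1>>Cc1ccc([C:7](=O)[N:9](C)/[CH:1]=[CH:8]\[CH:6]=[O:2])cc1`. On the left, C7 is the carbonyl carbon of a benzoyl group with a methyl group on its ring, and it sits on O2. O2 is attached to C6, C6 is double-bonded to C8, C8 is joined to C1, and C1 is double-bonded to N9, which carries a methyl group. On the right, the same benzoyl group sits on N9, and O2 is now the aldehyde oxygen on C6. So N9-C7 forms and O2-C7 breaks. Along the chain, C1-C8 rises to a double bond, C6-O2 rises to a double bond, N9-C1 drops to a single bond and C8-C6 drops to a single bond.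

As drawn, from left to right, this step is a 1,5-shift of an acyl group from oxygen to nitrogen.

The saddle point and the minima on both sides were optimised at B3LYP-D3(BJ)/def2-SVP, and each other level here is a single point on those geometries. Two questions are open. How high is the barrier at the level of the geometries? What do the other levels give on the same structures?

Unless something else is named, an energy here is an electronic energy at B3LYP-D3(BJ)/def2-SVP in the gas phase, and a barrier is counted from the reactant at its lowest located minimum.

In the calculation the step has a barrier of 13.6 kcal/mol in electronic energy above the reactant at its lowest located minimum at B3LYP-D3(BJ)/def2-SVP in the gas phase. It comes with a reaction energy of -6.0 kcal/mol in electronic energy between the separate, relaxed molecules of the two sides at B3LYP-D3(BJ)/def2-SVP in the gas phase.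

Now take the level that keeps the basis set and changes the functional. Here the step has a barrier of 12.1 kcal/mol in electronic energy above the reactant at its lowest located minimum at PBE0-D3(BJ)/def2-SVP//B3LYP-D3(BJ)/def2-SVP in the gas phase. Its two sides are separated by a reaction energy of -6.6 kcal/mol in electronic energy between the separate, relaxed molecules of the two sides at PBE0-D3(BJ)/def2-SVP//B3LYP-D3(BJ)/def2-SVP in the gas phase. In electronic energy in the gas phase, the change from B3LYP-D3(BJ)/def2-SVP to PBE0-D3(BJ)/def2-SVP//B3LYP-D3(BJ)/def2-SVP lowers the barrier, counted from the reactant at its lowest located minimum, by 1.5 kcal/mol.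

What of ωB97M-V/def2-TZVP, where functional and basis set both change? The step comes out with a barrier of 15.3 kcal/mol in electronic energy above the reactant at its lowest located minimum at ωB97M-V/def2-TZVP//B3LYP-D3(BJ)/def2-SVP in the gas phase. Beside it stands a reaction energy of -3.2 kcal/mol in electronic energy between the separate, relaxed molecules of the two sides at ωB97M-V/def2-TZVP//B3LYP-D3(BJ)/def2-SVP in the gas phase. In electronic energy in the gas phase, the change from B3LYP-D3(BJ)/def2-SVP to ωB97M-V/def2-TZVP//B3LYP-D3(BJ)/def2-SVP raises the barrier, counted from the reactant at its lowest located minimum, by 1.7 kcal/mol.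

And ωB97X-D/6-311+G(d,p)? On the same structures we find a barrier of 15.0 kcal/mol in electronic energy above the reactant at its lowest located minimum at ωB97X-D/6-311+G(d,p)//B3LYP-D3(BJ)/def2-SVP in the gas phase. With it goes a reaction energy of -6.0 kcal/mol in electronic energy between the separate, relaxed molecules of the two sides at ωB97X-D/6-311+G(d,p)//B3LYP-D3(BJ)/def2-SVP in the gas phase. In electronic energy in the gas phase, the change from B3LYP-D3(BJ)/def2-SVP to ωB97X-D/6-311+G(d,p)//B3LYP-D3(BJ)/def2-SVP raises the barrier, counted from the reactant at its lowest located minimum, by 1.4 kcal/mol.

One level remains, M06-2X/6-31G(d). The single point there yields a barrier of 16.2 kcal/mol in electronic energy above the reactant at its lowest located minimum at M06-2X/6-31G(d)//B3LYP-D3(BJ)/def2-SVP in the gas phase. The two sides then stand apart by a reaction energy of -2.2 kcal/mol in electronic energy between the separate, relaxed molecules of the two sides at M06-2X/6-31G(d)//B3LYP-D3(BJ)/def2-SVP in the gas phase. In electronic energy in the gas phase, the change from B3LYP-D3(BJ)/def2-SVP to M06-2X/6-31G(d)//B3LYP-D3(BJ)/def2-SVP raises the barrier, counted from the reactant at its lowest located minimum, by 2.6 kcal/mol.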